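The forecaster thought at once of a cycloaddition in which the carbon end and the far nitrogen end of one molecule add across the triple bond of the other. The drawn structures set the frame: partner A is `[N-:7]=[N+:6]=[CH:3]c1ccc(Cl)cc1`, which bears C3, N6 and N7, and partner B is `C[C:2]#[C:1]Br`, which bears C1 and C2. In partner A the carbon C3 carries the chlorophenyl ring and one hydrogen, and it is joined to N6, which is joined to the terminal N7. In partner B the atom C2 carries a methyl group and C1 carries the bromine atom. Two bonds form, C3-C2 and N7-C1, and the product is a ring of five atoms.

The forecaster reasoned that neither molecule is strongly activated. It thought that a methyl group and a bromine atom do little for the triple bond, and that the aryl ring stabilises the other molecule. Bending that molecule toward the shape needed in the ring was expected to cost extra energy on that account. The forecaster concluded that the barrier would be a middling one for a reaction of this kind. It reasoned further that two sigma bonds are won at the price of pi bonding, so the reaction should release much energy. The forecaster inferred that the transition state would lie early, with both new bonds still long. The carbon end C3 was thought to be the nucleophilic terminus of its molecule, and the nitrogen end was thought to be the weaker nucleophile. The carbon-carbon contact was therefore expected to be the shorter of the two, and the nitrogen-carbon contact was expected to be the longer.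

Geometry comes before energy. At the optimised saddle point the reacting atoms form a ring of five atoms, and the structure has a single imaginary frequency of 436i cm-1. The carbon-carbon contact appears there as a C3-C2 distance of 2.33 Å at the transition state; the forecast of 2.25 Å for C3-C2 came out 0.08 Å too short, which counts as a hit. For the contact to nitrogen the same structure has an N7-C1 distance of 2.27 Å. On this second length, the forecast of 2.55 Å for N7-C1 came out 0.28 Å too long. The guess that the carbon-carbon contact would be the shorter of the two did not hold.

The next question is how far the bonding has changed at that point. For what follows, bond orders are Wiberg bond orders in the IAO basis and charges are IAO charges, at B3LYP-D3(BJ)/def2-SVP. In these terms C3-C2 has made 26% of its change in bond order at the transition state, and N7-C1 has made 23% of its change in bond order. Averaged, the two forming bonds have made 25% of their change in bond order on average. The blind forecast that the transition state would be early holds: the saddle point is early.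

The cost of reaching the saddle point can be split between the two molecules, and a convention is needed for that: barriers are counted from the complex of the two partners; unless something else is named they are given in electronic energy, in the gas phase, at ωB97M-V/def2-TZVP//B3LYP-D3(BJ)/def2-SVP. In the splitting, the 16.0 kcal/mol of electronic energy to distort partner A, the 12.8 kcal/mol of electronic energy to distort partner B and the electronic interaction energy of -14.7 kcal/mol between them add up to the barrier of 14.1 kcal/mol in electronic energy above the separated molecules at B3LYP-D3(BJ)/def2-SVP in the gas phase. The energy change over the whole step is a -52.4 kcal/mol reaction energy in electronic energy between the minima at the two ends of the path at ωB97M-V/def2-TZVP//B3LYP-D3(BJ)/def2-SVP in the gas phase. What remains is the height of the climb from the complex, for which the calculation gives a barrier of 22.2 kcal/mol in electronic energy above the complex of the two partners at ωB97M-V/def2-TZVP//B3LYP-D3(BJ)/def2-SVP in the gas phase. The blind forecast of 19.0 kcal/mol for the barrier in electronic energy above the complex of the two partners at ωB97M-V/def2-TZVP//B3LYP-D3(BJ)/def2-SVP in the gas phase came out 3.2 kcal/mol too low.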